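Student: How high is the barrier when methoxide displaces bromide from the para-cyano benzylic bromide, and what does the transition state look like?

Tutor: Let me begin where a forecaster began who saw only the drawings and no computed value. The forecaster thought at once of a backside displacement at the benzylic carbon. It reasoned that the oxygen would approach from the side opposite the bromine while the leaving group departs in the same event. The forecaster argued that a primary benzylic carbon should be open to attack and that the ring should help to carry the charge at the central carbon. In the forecaster's view the cyano group would make that carbon more electrophilic and should bring the barrier below that of an ordinary alkyl bromide. The forecaster judged methoxide to be a good nucleophile and bromide a good leaving group, and from those points it guessed its barrier above the complex of ion and molecule. For the geometry the forecaster assumed that such displacements would be close to symmetric in bond order. It reasoned that the carbon-bromine bond would be the more extended contact of the two since it starts out longer. As for the position on the path, the transition state was expected to be central.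

Now to the structures and what the calculation makes of them. The whole reaction is `C[O-:4].N#Cc1ccc([CH2:7][Br:5])cc1>>C[O:4][CH2:7]c1ccc(C#N)cc1.[Br-:5]`. O4-C7 forms and C7-Br5 breaks, and nothing else in the drawing changes. To fix the names, partner A is `C[O-:4]`, which bears O4, and partner B is `N#Cc1ccc([CH2:7][Br:5])cc1`, which bears Br5 and C7.

Start with the geometry at C7. At the saddle point the optimised structure has O4-C7 at 2.46 Å at the transition state, against O4-C7 at 1.42 Å at the product end of the path. On that distance, the blind forecast of 2.05 Å for O4-C7 at the transition state was 0.41 Å too short. The leaving-group side starts with C7-Br5 at 2.01 Å at the reactant end of the path, and the saddle point has C7-Br5 at 2.19 Å at the transition state. The forecast of 2.45 Å for C7-Br5 was 0.26 Å too long. The three reacting atoms make an angle O4-C7-Br5 of 169° at the transition state.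

Next comes the question of how much bonding has changed. A word on definitions: the bond orders are of Wiberg's kind, in the IAO basis and the charges are IAO charges, at B3LYP-D3(BJ)/ma-def2-SVP (with p functions on hydrogen). The computed structure carries an O4-C7 bond order of 0.14 at the transition state and a C7-Br5 bond order of 0.70. In terms of progress, on average the two forming and breaking bonds stand at 19% of their change in bond order. Where that puts the saddle point on the path: the blind forecast that the transition state would be central does not hold: the transition state is early.

Finally the energy you asked about. The convention is this: barriers are counted from the complex of the two partners; the geometries were optimised in that medium too; unless something else is named they are given in electronic energy, in a conductor-like polarizable continuum model of acetonitrile, at ωB97X-D/def2-TZVP//B3LYP-D3(BJ)/ma-def2-SVP (with p functions on hydrogen). The whole step comes with a -55.0 kcal/mol reaction energy in electronic energy between the minima at the two ends of the path at ωB97X-D/def2-TZVP//B3LYP-D3(BJ)/ma-def2-SVP (with p functions on hydrogen) in a conductor-like polarizable continuum model of acetonitrile. The climb to the saddle point comes out as a barrier of 3.8 kcal/mol in electronic energy above the complex of the two partners at ωB97X-D/def2-TZVP//B3LYP-D3(BJ)/ma-def2-SVP (with p functions on hydrogen) in a conductor-like polarizable continuum model of acetonitrile. For this height, the blind forecast of 11.5 kcal/mol for the barrier in electronic energy above the complex of the two partners at ωB97X-D/def2-TZVP//B3LYP-D3(BJ)/ma-def2-SVP (with p functions on hydrogen) in a conductor-like polarizable continuum model of acetonitrile was 7.7 kcal/mol too high.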